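`Br[c:7]1o[cH:9][cH:2][cH:3]1.O=C1C=C(F)C(=O)[CH:8]=[CH:1]1`

On seeing the two structures, the forecaster thought of a cycloaddition in which the bromine-bearing five-membered ring would supply four carbons and the unsubstituted double bond of the fluorinated ring would supply two. The forecaster reasoned that the two carbonyl groups next to that double bond, with the fluorine across the ring, should make this molecule strongly electron-poor. The furan ring was thought to be electron-rich, though the forecaster judged that giving up its cyclic stabilisation would cost something. From this push and pull the forecaster expected a barrier below that of an unactivated pair of the same kind. On the geometry, the forecaster argued that the bromine on C7 should withdraw electrons at that carbon and hamper the approach there, while the unsubstituted C9 should be the more nucleophilic end. C9-C8 was therefore expected to be the shorter of the new bonds, and C7-C1 was expected to be noticeably longer. The forecaster also reasoned that an activated two-carbon component and an energy-releasing reaction should place the saddle point early.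

The drawn structures fix what has to happen. The names first: partner A is `Br[c:7]1[cH:3][cH:2][cH:9]o1`, which bears C2, C3, C7 and C9, and partner B is `O=C1[CH:1]=[CH:8]C(=O)C(F)=C1`, which bears C1 and C8. In the labelled reaction `Br[c:7]1o[cH:9][cH:2][cH:3]1.O=C1C=C(F)C(=O)[CH:8]=[CH:1]1>>O=C1C=C(F)C(=O)[C@@H:8]2[C@H:9]3O[C@:7](Br)([CH:3]=[CH:2]3)[C@H:1]12` the bond C7-C1 forms and the bond C9-C8 forms, so a new carbocycle closes across the furan and its oxygen becomes a bridge. Within the former furan C3-C2 rises to a double bond, whereas C7-C3 drops to a single bond and C2-C9 drops to a single bond. In the other ring C1-C8 drops to a single bond. At the transition state the reacting atoms form a ring of six atoms, and the approach is endo.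

The geometry of the saddle point comes next, one new bond at a time. On the brominated side the optimised structure has C7-C1 measuring 2.09 Å at the transition state, against C7-C1 measuring 1.58 Å at the product end of the path. The blind forecast of 2.55 Å for C7-C1 at the transition state is 0.46 Å longer than the calculated value. On the unsubstituted side the same structure shows C9-C8 measuring 2.05 Å, and the path ends with C9-C8 measuring 1.58 Å at the product end of the path. For this second distance, the blind forecast of 2.15 Å for C9-C8 at the transition state is 0.10 Å longer than the calculated value and counts as a hit. Set side by side, C7-C1 at the transition state, 2.09 Å, is longer than C9-C8, 2.05 Å. The stationary point carries a single imaginary frequency of 527i cm-1; within that mode C7-C1 makes up 47% of the stretching of the two forming bonds in the imaginary mode, and C9-C8 makes up 53% of the stretching of the two forming bonds in the imaginary mode.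

How far the bonding has come is a separate question from distance, and it needs a definition: by bond order is meant the Wiberg bond order in the IAO basis, by charge the IAO charge, at B3LYP-D3(BJ)/def2-SVP. With that measure, the bond order of C7-C1 at the transition state, 0.45, and that of C9-C8, 0.47, are about the same. The inner bond of the former diene unit shows a bond order of 1.62 for C3-C2 at the transition state, and the bond of partner B under attack shows a bond order of 1.30 for C1-C8. Expressed as progress, C7-C1 stands at 48% of its change in bond order, and C9-C8 stands at 50% of its change in bond order. Along the path C9-C8 and C7-C1 change together, and the path has a single stage. As to where the saddle point lies along this path, the blind forecast that the transition state would be early does not hold: the saddle point is central.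

The energies remain, and a convention is required for them: energies are given in electronic energy at ωB97M-V/def2-TZVP//B3LYP-D3(BJ)/def2-SVP in the gas phase, unless something else is named, and a barrier is counted from the separated molecules. At the level of the geometry the climb can be taken apart into what each molecule pays and what the pair gets back: the 26.7 kcal/mol of electronic energy to distort partner A, the 14.1 kcal/mol of electronic energy to distort partner B and the electronic interaction energy of -29.2 kcal/mol between them add up to the barrier of 11.6 kcal/mol in electronic energy above the separated molecules at B3LYP-D3(BJ)/def2-SVP in the gas phase. Between the two payments, the electronic distortion energy of partner B at B3LYP-D3(BJ)/def2-SVP in the gas phase, 14.1 kcal/mol, is smaller than that of partner A, 26.7 kcal/mol. The overall balance of the step is a reaction energy in electronic energy between the separate, relaxed molecules of the two sides at ωB97M-V/def2-TZVP//B3LYP-D3(BJ)/def2-SVP in the gas phase that comes to -13.7 kcal/mol. For the climb itself the calculation gives a 13.8 kcal/mol barrier in electronic energy above the separated molecules at ωB97M-V/def2-TZVP//B3LYP-D3(BJ)/def2-SVP in the gas phase. The blind forecast of 15.0 kcal/mol for the barrier in electronic energy above the separated molecules at ωB97M-V/def2-TZVP//B3LYP-D3(BJ)/def2-SVP in the gas phase lies 1.2 kcal/mol over the calculated value and counts as a hit.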